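Which groups sit on or next to the reacting atoms? The methoxy member is drawn as `CO[C:7]([CH:1]=[CH2:8])=[CH2:3].FC(F)[CH:5]=[O:2]>>CO[C:7]1=[CH:1][CH2:8][C@H:5](C(F)F)[O:2][CH2:3]1`, and the bromo member as `Br[C:7]([CH:1]=[CH2:8])=[CH2:3].FC(F)[CH:5]=[O:2]>>FC(F)[C@@H:5]1[CH2:8][CH:1]=[C:7](Br)[CH2:3][O:2]1`. In both, the aldehyde partner `[O:2]=[CH:5]C(F)F` carries a difluoromethyl group on C5, the carbonyl carbon. C5 is one of the atoms where a new bond forms. Two bonds form, C8-C5 and C3-O2, and they close a ring of six atoms that holds C7, C1, C8, C5, O2 and C3. As drawn, C1-C7 rises to a double bond, while C8-C1, C7-C3 and C5-O2 each drop to a single bond.

The one change lies on C7: a methoxy group in one member, a bromine in the other. C7 forms no new bond of its own. It stands between C1 and C3, directly next to C3, the methylene end that bonds to O2. C8, the other methylene end, is joined to C1.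

From the structures, the forecaster reasoned that the difluoromethyl group would pull density from the carbonyl. It reasoned that a diene richer in electrons should then react faster. The forecaster expected a methoxy group at C7 to act as a strong donor and to place extra density at C3. A bromine in that position should leave the diene close to the unsubstituted case or slightly less reactive. The forecaster expected the methoxy member to have the lower barrier. The forecaster guessed a size for the gap as well.

The setting, unless another is named: electronic energy, ωB97M-V/def2-TZVP//B3LYP-D3(BJ)/def2-SVP, the gas phase, with a barrier measured from the separated molecules. The blind forecast that the methoxy member would have the lower barrier does not hold: the barrier in electronic energy above the separated molecules at ωB97M-V/def2-TZVP//B3LYP-D3(BJ)/def2-SVP in the gas phase for the methoxy member, 23.7 kcal/mol, is higher than that for the bromo member, 20.8 kcal/mol. The barrier in electronic energy above the separated molecules at ωB97M-V/def2-TZVP//B3LYP-D3(BJ)/def2-SVP in the gas phase of the methoxy member lies 2.9 kcal/mol above that of the bromo member. On the size of that gap, the blind forecast of 4.0 kcal/mol for the gap by which the methoxy member would lie below the other, both barriers taken in electronic energy above the separated molecules at ωB97M-V/def2-TZVP//B3LYP-D3(BJ)/def2-SVP in the gas phase, came out 6.9 kcal/mol too large. Beside these stands a second pair: the barrier in electronic energy above the separated molecules at B3LYP-D3(BJ)/def2-SVP in the gas phase for the methoxy member, 17.4 kcal/mol, is higher than that for the bromo member, 14.8 kcal/mol.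

Next comes each member's transition state, one bond at a time. By bond order is meant the Wiberg bond order in the IAO basis, by charge the IAO charge, at B3LYP-D3(BJ)/def2-SVP. The changed group stands next to C3, and the next bond to ask about is C3-O2. Here the two members are about the same in the share of its change in bond order that C3-O2 has made, the charge on C8 and the charge on C5, all at the transition state.

That leaves C8-C5, the bond at the other methylene end. C8-C5 has made 51% of its change in bond order at the transition state of the methoxy member, and C8-C5 has made 46% of its change in bond order at the transition state of the bromo member. At the transition state of the methoxy member, C8-C5 is further along than C3-O2.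

What charge sits on O2? The methoxy member shows a charge of -0.45 e on O2 at the transition state of the methoxy member, and the bromo member shows a charge of -0.43 e on O2 at the transition state of the bromo member.

And where does the step end? The reaction energy in electronic energy between the separate, relaxed molecules of the two sides at ωB97M-V/def2-TZVP//B3LYP-D3(BJ)/def2-SVP in the gas phase for the bromo member, -34.6 kcal/mol, is lower than that for the methoxy member, -33.4 kcal/mol.

Back at C3, the atom next to the changed group, the charge on C3 at the transition state of the methoxy member, -0.21 e, is more negative than that at the transition state of the bromo member, -0.14 e.

Does the charge on C3 go along with the barrier in this pair?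

In this pair the lower barrier in electronic energy above the separated molecules at ωB97M-V/def2-TZVP//B3LYP-D3(BJ)/def2-SVP in the gas phase goes with the less negative charge on C3 at the transition state.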